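The bonds to be made and broken are read from the reaction as drawn: `c1cc([C@H:3]2[CH:10]=[CH:9][CH2:6][CH:1]=[CH:4]2)co1>>c1cc(-[c:3]2[cH:10][cH:9][cH:6][cH:1][cH:4]2)co1.[H][H]`. The step drawn here, read from left to right, is a loss of dihydrogen from a cyclohexa-1,4-diene to an arene. The one bond to be made is H3-H6, and the two to be broken are H3-C3 and C6-H6. The reactant, `[CH:9]1=[CH:10][CH:3](c2ccoc2)[CH:4]=[CH:1][CH2:6]1`, is a six-membered carbocycle with two ring double bonds, C10-C9 and C1-C4, and a furan ring as its substituent. C3 and C6 are separated on each side of the ring by two carbons. C3 carries H3, the furan ring, and the ring neighbours C10 and C4. C6 carries H6, one further hydrogen, and the ring neighbours C9 and C1. The furan ring is five-membered, with one oxygen, and it is joined to C3 through a carbon that has no bond to that oxygen. On the product side stand two molecules. One is `[cH:6]1[cH:9][cH:10][c:3](-c2ccoc2)[cH:4][cH:1]1`, a benzene ring joined to the furan ring at C3. The other is `[H][H]`, made up of H3 and H6 alone. In the benzene ring, C3-C10, C3-C4, C9-C6 and C6-C1 gain double-bond character, and C10-C9 and C1-C4, drawn double in the reactant, are arene ring bonds. The comparison is of electronic energies in the gas phase; a reaction energy is the difference between the separate, relaxed molecules of the two sides; one set of geometries, optimised at B3LYP-D3(BJ)/def2-SVP, serves both levels. For this step the calculation gives a reaction energy of -6.1 kcal/mol at B3LYP-D3(BJ)/def2-SVP and of -7.6 kcal/mol at B3LYP-D3(BJ)/def2-TZVP; the shift is -1.5 kcal/mol. In this class, with 117 steps counted, shifts run from -2.1 kcal/mol to -1.6 kcal/mol in eight cases of ten, with a median of -1.9 kcal/mol; this step, one of those counted, lies over that span. On a further step of the class, its reaction energy at B3LYP-D3(BJ)/def2-SVP less 1.9 kcal/mol stands for the one at B3LYP-D3(BJ)/def2-TZVP, usually to within 0.3 kcal/mol, as far as that span reaches from the median; the margin tells how well the one level can stand in for the other in this class, not how accurate either is. Worked on this step, -6.1 kcal/mol less 1.9 kcal/mol makes -8.0 kcal/mol, against -7.6 kcal/mol at B3LYP-D3(BJ)/def2-TZVP, 0.4 kcal/mol away, outside the margin.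

How often such an estimate holds was counted on some computed cases of the class; for further cases it may hold less often.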